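The ethyl member is `CC/[CH:5]=[N+:6](/C)[O-:7].FC[C:1]#[CH:4]>>CC[C@@H:5]1[N:6](C)[O:7][CH:4]=[C:1]1CF`, and the vinyl member is `C=C/[CH:5]=[N+:6](/C)[O-:7].FC[C:1]#[CH:4]>>C=C[C@@H:5]1[N:6](C)[O:7][CH:4]=[C:1]1CF`.

Read from left to right, both reactions drawn here are of one class: each is a 1,3-dipolar cycloaddition of a nitrone to an alkyne.

Same in both: the alkyne and the reacting core of the nitrone. The alkyne is a terminal one, with C4 as the end carbon holding its hydrogen and C1 carrying a fluoromethyl group. The nitrone has C5 double-bonded to N6, and N6 carries a methyl group and O7; formally N6 is positive and O7 negative. Two bonds form, C5-C1 and O7-C4, so the three nitrone atoms C5, N6 and O7 and the two alkyne carbons close into one ring. C5-N6 drops to a single bond, and C1-C4 goes from triple to double. The one thing changed is the group on C5: ethyl in the ethyl member, vinyl in the vinyl member. It sits directly on a reacting atom: C5 gains a bond to C1. In the vinyl member, that group's carbon-carbon double bond is attached straight to C5 and stands unchanged in the product. Each product is a neutral five-membered ring of C5, N6, O7, C4 and C1, with nitrogen and oxygen adjacent. Its ring double bond is C1-C4, the fluoromethyl group stays on C1, the methyl group stays on N6, and C5 is a stereocentre holding the varied group and a hydrogen.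

Either member's barrier starts from the separated molecules; a gap is called only where it is larger than 1.0 kcal/mol; electronic energy and the level B3LYP-D3(BJ)/def2-SVP apply to every barrier here; the geometries come from the gas phase for both media.

In the gas phase the barrier is 5.4 kcal/mol for the ethyl member and 6.9 kcal/mol for the vinyl member; between the two lies a gap of 1.5 kcal/mol, the ethyl member being the lower.

For the ethyl member the barrier in a conductor-like polarizable continuum model of acetonitrile is 10.1 kcal/mol, for the vinyl member it is 11.9 kcal/mol, a gap of 1.8 kcal/mol with the ethyl member as the lower.

Between the gas phase and the conductor-like model of acetonitrile the two barriers move by +4.7 kcal/mol (the ethyl member) and +5.0 kcal/mol (the vinyl member); taken as the vinyl member's barrier less the ethyl member's, the gap is +1.5 kcal/mol in the gas phase and +1.8 kcal/mol in the conductor-like model of acetonitrile, a move of 0.3 kcal/mol.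

Taking the counted pairs of the class together, 334 pairs of 339 reactions, the same change of medium moves a barrier by 4.0 kcal/mol in the median and a pair's gap by 0.4 kcal/mol, sizes without sign; eight of ten gaps move by 0.8 kcal/mol or less; of the 224 pairs whose gap is called in the gas phase, the order in the conductor-like model of acetonitrile is the same in 197, the reverse in 1 and too close to call in 26; this pair is among those counted.

If a further pair of this class is in question, carry the gap over from the gas phase to the conductor-like model of acetonitrile unchanged and allow 0.8 kcal/mol, which covers eight cases of ten; a barrier by itself moves by 4.0 kcal/mol in the median, at least twice as far as a gap (0.4 kcal/mol); none of these numbers says how accurate the continuum model is.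

Here the gap moves by 0.3 kcal/mol, which is within the allowance of 0.8 kcal/mol; the order of the two holds, with the ethyl member the lower in the gas phase as in the conductor-like model of acetonitrile.

How often such an estimate holds was counted on some computed cases of the class; for further cases it may hold less often.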